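`[CH:6]#[N+:4][O-:9].CC(=O)/[CH:7]=[CH:8]/C(F)(F)F`

Let us start with the bonds on the board. C6-C7 forms and O9-C8 forms, and that joins `[CH:6]#[N+:4][O-:9]` to `CC(=O)/[CH:7]=[CH:8]/C(F)(F)F`. On the way, C7-C8 drops to a single bond and C6-N4 drops to a double bond. C7 carries the acetyl group and C8 carries the trifluoromethyl group. The carbon end of the three-atom partner goes to C7 and its oxygen end goes to C8. At the saddle point the reacting atoms form a ring of five atoms, and we end at `CC(=O)[C@@H:7]1[CH:6]=[N:4][O:9][C@H:8]1C(F)(F)F`.

Now somebody asks us for the barrier of this step. What do we have to say along with the number? From which starting point is it counted? Which level of theory supplies the energy? Does a surrounding medium move it?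

We fix a convention before anything else: unless something else is named, an energy here is an electronic energy at ωB97M-V/def2-TZVP on geometries from B3LYP-D3(BJ)/def2-SVP in the gas phase, and a barrier is counted from the separated molecules. With that agreed, we write down a barrier of 11.5 kcal/mol in electronic energy above the separated molecules at ωB97M-V/def2-TZVP//B3LYP-D3(BJ)/def2-SVP in the gas phase.

Is that the one place from which we can count? For the same saddle point the calculation also gives a barrier of 16.2 kcal/mol in electronic energy above the complex of the two partners at ωB97M-V/def2-TZVP//B3LYP-D3(BJ)/def2-SVP in the gas phase. How far apart do the two zeros lie at the level that produced the geometries? There, counted from the complex of the two partners the barrier in electronic energy at B3LYP-D3(BJ)/def2-SVP in the gas phase is 5.9 kcal/mol higher than counted from the separated molecules. Keep basis-set superposition in mind: with a double-zeta basis, partners that sit close use each other's basis functions, so the complex and the saddle point both come out a few kcal/mol too low relative to the separated molecules.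

Next we hold the geometries still and change only the level. Side by side, keeping the structures of the saddle point and of the minima on both sides as B3LYP-D3(BJ)/def2-SVP gave them, the barrier in electronic energy above the separated molecules in the gas phase is 7.8 kcal/mol at B3LYP-D3(BJ)/def2-SVP, 9.9 kcal/mol at M06-2X/6-31G(d), 12.2 kcal/mol at ωB97X-D/6-311+G(d,p), 11.3 kcal/mol at ωB97X-D/def2-SVP and 11.5 kcal/mol at ωB97M-V/def2-TZVP. We can also write these as shifts. First, set against B3LYP-D3(BJ)/def2-SVP, M06-2X/6-31G(d)//B3LYP-D3(BJ)/def2-SVP raises the barrier, counted from the separated molecules, by 2.2 kcal/mol, both in electronic energy in the gas phase. Then, set against B3LYP-D3(BJ)/def2-SVP, ωB97X-D/def2-SVP//B3LYP-D3(BJ)/def2-SVP raises the barrier, counted from the separated molecules, by 3.5 kcal/mol, both in electronic energy in the gas phase. And with the other basis, set against B3LYP-D3(BJ)/def2-SVP, ωB97X-D/6-311+G(d,p)//B3LYP-D3(BJ)/def2-SVP raises the barrier, counted from the separated molecules, by 4.4 kcal/mol, both in electronic energy in the gas phase.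

What is left is the medium, and we have two solvents, each described by two continuum models. For toluene, going from the gas phase to a conductor-like polarizable continuum model of toluene at B3LYP-D3(BJ)/def2-SVP, in electronic energy, moves the barrier, counted from the separated molecules, by 0.6 kcal/mol, which counts as about the same. In the second model of that solvent, going from the gas phase to the SMD (solvation model based on density) continuum model of toluene at B3LYP-D3(BJ)/def2-SVP, in electronic energy, moves the barrier, counted from the separated molecules, by 0.7 kcal/mol, which counts as about the same. Turning to acetonitrile, going from the gas phase to a conductor-like polarizable continuum model of acetonitrile at B3LYP-D3(BJ)/def2-SVP, in electronic energy, raises the barrier, counted from the separated molecules, by 1.2 kcal/mol. And finally, going from the gas phase to the SMD (solvation model based on density) continuum model of acetonitrile at B3LYP-D3(BJ)/def2-SVP, in electronic energy, moves the barrier, counted from the separated molecules, by 0.3 kcal/mol, which counts as about the same.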